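Two chlorines and one ester group are what stand out in this drawing: `Cl/[CH:9]=[CH:5]/[CH:1]=[CH2:4].COC(=O)[C:7](Cl)=[CH2:6]>>COC(=O)[C@@:7]1(Cl)[CH2:4][CH:1]=[CH:5][C@H:9](Cl)[CH2:6]1`. The step drawn here, read from left to right, is a Diels-Alder reaction.

Start with the four-carbon chain. In `[CH2:4]=[CH:1]/[CH:5]=[CH:9]/Cl`, a chlorine sits directly on C9, one end of the diene, and C9 also carries one hydrogen. C9 is double-bonded to C5, C5 is joined by a single bond to C1, and C1 is double-bonded to C4. The other end, C4, is a bare methylene, and C5 and C1 each carry one hydrogen. The chlorine is the one substituent on this chain, and the double bond at C9 is drawn trans.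

The second molecule, `[CH2:6]=[C:7](Cl)C(=O)OC`, is a substituted alkene. C6 is a bare methylene, while C7 carries a chlorine and the methyl ester group, both on the same carbon.

Two bonds form. C4-C7 joins the methylene end of the diene to the carbon with the chlorine and the ester group, and C9-C6 joins the chlorine-bearing end of the diene to the methylene of the alkene. C4-C1, C5-C9 and C7-C6 each drop to a single bond, and C1-C5 rises to a double bond. The transition state is exo, with the diene s-cis, and at that saddle point the reacting atoms form a ring of six atoms.

The product, `COC(=O)[C@@:7]1(Cl)[CH2:4][CH:1]=[CH:5][C@H:9](Cl)[CH2:6]1`, has a new six-membered carbon ring with its one double bond at C1-C5. In that ring C7 bears the chlorine and the ester group, C9 bears a chlorine and a hydrogen, and both are stereocentres with the configuration as drawn.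

Electronic energies in the gas phase, barriers from the separated molecules; both levels on geometries from B3LYP-D3(BJ)/def2-SVP. At M06-2X/def2-TZVP this step's barrier is 17.7 kcal/mol, at ωB97M-V/def2-TZVP 18.3 kcal/mol: a move by +0.6 kcal/mol. Eight of ten of the 3,831 steps of its class computed alike show a move between -0.2 kcal/mol and +1.2 kcal/mol, with a median of +0.7 kcal/mol: this step lies inside that span. A next step of this class computed alike: its barrier at M06-2X/def2-TZVP plus the class's median, give or take 0.9 kcal/mol, is what to expect at ωB97M-V/def2-TZVP: it held in eight of ten or more of these steps. Held against this step: the sum, 18.4 kcal/mol, lies 0.1 kcal/mol from the barrier at ωB97M-V/def2-TZVP, 18.3 kcal/mol: inside the allowance.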